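The forecaster thought of a fragmentation at first sight. I set the reaction down: `C/[CH:9]=[CH:8]/[N:1](C)[CH:6](C)[CH3:5]>>C[CH:6]=[CH2:5].C[CH2:9]/[CH:8]=[N:1]/C`. I read the left side now. N1 carries a methyl group, C6 and C8. C8 is double bonded to C9, and C9 carries a methyl group. C6 carries a methyl group and C5. C5 is a methyl carbon, and H5 is one of its hydrogens. I read the right side next. Two molecules stand there. One has a double bond between C6 and C5. The other has a double bond between C8 and N1, and C9 now holds the former H5.

I list what changes. C9-H5 forms. C5-H5 breaks. C6-N1 breaks. C6-C5 rises to a double bond. N1-C8 rises to a double bond. C8-C9 drops to a single bond. That makes six entries on my list: one bond forms, two break, and three change their order. I walk round the reacting atoms: H5, C5, C6, N1, C8, C9. They make a ring of six atoms at the transition state.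

What would someone expect from this drawing alone? The forecaster reasoned that all of this would happen in one motion. It thought the ring would carry no charge separation for the substituents to stabilize. The forecaster argued that the barrier would come mostly from the cost of stretching C5-H5 and C6-N1 at once, before the two new pi bonds would be complete. The forecaster judged that the nitrogen lone pair and the methyl group on C6 would ease the step somewhat. It reasoned that a conjugated enamine would be given up for an imine and an alkene, and that the transition state should therefore sit near the middle of the path. The forecaster expected C5-H5 to be stretched past its normal length. It expected C6-N1 to be elongated but still present. It guessed one number for the barrier and one length for each of these two bonds.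

I turn to the calculation now and take one question at a time. What shape does the path have? The path runs in one stage.

How high is the saddle? Energies are given in electronic energy at ωB97M-V/def2-TZVP//B3LYP-D3(BJ)/def2-SVP in the gas phase, unless something else is named, and a barrier is counted from the minimum at the reactant end of the path. For this fragmentation the calculation gives a barrier in electronic energy above the minimum at the reactant end of the path at ωB97M-V/def2-TZVP//B3LYP-D3(BJ)/def2-SVP in the gas phase that comes to 54.6 kcal/mol. The blind forecast of 37.0 kcal/mol for the barrier in electronic energy above the minimum at the reactant end of the path at ωB97M-V/def2-TZVP//B3LYP-D3(BJ)/def2-SVP in the gas phase lies 17.6 kcal/mol under the calculated value. The step also has a reaction energy in electronic energy between the minima at the two ends of the path at ωB97M-V/def2-TZVP//B3LYP-D3(BJ)/def2-SVP in the gas phase that comes to 10.6 kcal/mol.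

Now the geometry. I begin with the bond that gives up H5. The optimised structures have C5-H5 at 1.10 Å at the reactant end of the path and C5-H5 at 1.32 Å at the transition state. The forecast of 1.36 Å for C5-H5 is 0.04 Å longer than the calculated value and counts as a hit.

I go on to the bond to nitrogen. Here the path shows C6-N1 at 1.48 Å at the reactant end of the path and C6-N1 at 2.24 Å at the transition state. The forecast of 2.05 Å for C6-N1 is 0.19 Å shorter than the calculated value.

That leaves the new bond to H5. I find C9-H5 at 1.46 Å and C9-H5 at 1.11 Å at the product end of the path. C5-H5 at the transition state, 1.32 Å, is shorter than C9-H5, 1.46 Å.

What moves as the molecule crosses the saddle? The motion has a single imaginary frequency of 1080i cm-1. C9-H5 makes up 51% of the stretching of the three forming and breaking bonds in the imaginary mode, and C5-H5 makes up 48% of the stretching of the three forming and breaking bonds in the imaginary mode. I check the bond to nitrogen in the same mode. C6-N1 makes up 1% of the stretching of the three forming and breaking bonds in the imaginary mode.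

Next I need a measure of bonding. By bond order is meant the Wiberg bond order in the IAO basis, by charge the IAO charge, at B3LYP-D3(BJ)/def2-SVP. For the bonds that form or break, the saddle has C9-H5 with a bond order of 0.38 at the transition state, C5-H5 with a bond order of 0.52 and C6-N1 with a bond order of 0.33. The three bonds that change their order have C6-C5 with a bond order of 1.40, N1-C8 with a bond order of 1.55 and C8-C9 with a bond order of 1.34.

I put those values on a scale from one end of the path to the other. C9-H5 stands at 41% of its change in bond order, and C5-H5 stands at 46% of its change in bond order. For the bond to nitrogen, C6-N1 stands at 66% of its change in bond order. At the transition state, C6-N1 is further along than C5-H5. On average the three forming and breaking bonds stand at 51% of their change in bond order at the transition state, with a synchronicity of 0.85 at the transition state.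

Where does the saddle sit on the path? The blind forecast that the transition state would be central holds: the saddle point is central.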